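I start with what the forecaster could see: the structures, the bonds that change, the level and the medium. It saw no number of the calculation.

Here is the step as drawn: `C1CC1[S@:5]([S:6][CH3:7])=[O:8]>>[CH2:7]=[S:6].C1CC1[S:5][OH:8]`.

The step drawn here, read from left to right, is a syn elimination of a thiosulfinate over five centres, giving a thiocarbonyl compound and a sulfenic acid.

Let me read the drawing. S5 bears the cyclopropyl ring, the oxygen O8 and the sulfur S6. S6 bears the methyl carbon C7, and H7 is one of the hydrogens of that carbon. The three-membered ring stands unchanged on both sides. H7-C7 breaks. H7-O8 forms. S6-S5 breaks. C7-S6 rises to a double bond, and S5-O8 drops to a single bond. So one molecule becomes two: the thiocarbonyl compound from C7 and S6, and the sulfenic acid that keeps S5, O8 and H7 along with the ring.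

Now the forecaster's reasoning. The forecaster reasoned that the sulfur-sulfur bond was weaker than a carbon-sulfur bond. The step should then cost less than the corresponding sulfoxide elimination, and the forecaster guessed a barrier on that footing. The forecaster expected the thiocarbonyl product to be high in energy and the step to be uphill. That should push the transition state somewhat beyond the midpoint. The forecaster assumed that the hydrogen transfer would be fairly symmetric. It concluded that the transition state would be central. The forecaster pictured the oxygen-hydrogen distance as partway formed. The sulfur-sulfur distance should be stretched beyond its normal length, and the forecaster guessed a value for each distance.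

Now I turn to the calculation. Is there a true saddle point? The optimised structure has a single imaginary frequency of 974i cm-1. The path has a single stage.

How high is it? I fix the terms. The setting, unless another is named: enthalpy, ωB97M-V/def2-TZVP//B3LYP-D3(BJ)/def2-SVP, the gas phase, with a barrier measured from the reactant at its lowest located minimum. I take the two ends of the step, and they come with a reaction energy of 24.3 kcal/mol at ωB97M-V/def2-TZVP//B3LYP-D3(BJ)/def2-SVP in the gas phase, in enthalpy, between the separate, relaxed molecules of the two sides. Now the climb itself. Level after level on the same structures (the saddle point and the minima on both sides, from B3LYP-D3(BJ)/def2-SVP), the barrier in enthalpy above the reactant at its lowest located minimum in the gas phase reads 15.3 kcal/mol at B3LYP-D3(BJ)/def2-SVP, 16.1 kcal/mol at PBE0-D3(BJ)/def2-SVP, 24.1 kcal/mol at PBE0-D3(BJ)/def2-TZVP, 27.2 kcal/mol at ωB97X-D/def2-TZVP and 26.6 kcal/mol at ωB97M-V/def2-TZVP. The blind forecast of 29.0 kcal/mol for the barrier in enthalpy above the reactant at its lowest located minimum at ωB97M-V/def2-TZVP//B3LYP-D3(BJ)/def2-SVP in the gas phase lies 2.4 kcal/mol over the calculated value.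

Does the medium touch this? I check acetonitrile. Going from the gas phase to the SMD (solvation model based on density) continuum model of acetonitrile at B3LYP-D3(BJ)/def2-SVP, in electronic energy, moves the barrier, counted from the reactant at its lowest located minimum, by 0.4 kcal/mol: the two values count as about the same. Then toluene. Going from the gas phase to the SMD (solvation model based on density) continuum model of toluene at B3LYP-D3(BJ)/def2-SVP, in electronic energy, moves the barrier, counted from the reactant at its lowest located minimum, by 0.1 kcal/mol: the two values count as about the same.

Back to the structure. I take the three bonds one at a time. The carbon end opens with H7-C7 measuring 1.10 Å at the reactant end of the path and reaches H7-C7 measuring 1.44 Å at the transition state. For the new bond, the saddle point has H7-O8 measuring 1.17 Å. The forecast of 1.28 Å for H7-O8 is 0.11 Å longer than the calculated value. Its end point is H7-O8 measuring 0.99 Å at the product end of the path. The sulfur pair starts out with S6-S5 measuring 2.22 Å at the reactant end of the path and arrives at S6-S5 measuring 2.59 Å at the transition state. The forecast of 2.55 Å for S6-S5 is 0.04 Å shorter than the calculated value and counts as a hit. I note one dihedral as well: the saddle point has an angle H7-C7-S6-S5 of -2° at the transition state.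

Now the motion. Which bonds carry the imaginary mode? H7-C7 makes up 54% of the stretching of the three forming and breaking bonds in the imaginary mode, and H7-O8 makes up 46% of the stretching of the three forming and breaking bonds in the imaginary mode. S6-S5 makes up 0% of the stretching of the three forming and breaking bonds in the imaginary mode.

Next come the electrons, and I define my terms. The charges are IAO charges and the bond orders are of Wiberg's kind, in the IAO basis, at B3LYP-D3(BJ)/def2-SVP. For the oxygen I set a charge of -0.81 e on O8 at the reactant end of the path beside a charge of -0.65 e on O8 at the transition state. For the sulfur that stays with it I set a charge of 0.96 e on S5 at the reactant end of the path beside a charge of 0.67 e on S5 at the transition state. For the hydrogen in transit I set a charge of 0.16 e on H7 at the reactant end of the path beside a charge of 0.25 e on H7 at the transition state.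

What do the bonds themselves say? The saddle point has H7-O8 with a bond order of 0.51, H7-C7 with a bond order of 0.38 and S6-S5 with a bond order of 0.41. The bond order of H7-C7 at the transition state, 0.38, and that of S6-S5, 0.41, are about the same. The bond that ends up double shows C7-S6 with a bond order of 1.43 at the transition state.

I commit to the progress, bond by bond. H7-O8 has covered 63% of the way to its product bond order. H7-C7 has covered 64% of the way to its product bond order. Along the path H7-C7 and H7-O8 change together, and H7-C7 and H7-O8 are about equally far along at the transition state. S6-S5 has covered 58% of the way to its product bond order at the transition state. On average the three forming and breaking bonds stand at 62% of their change in bond order.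

Where, then, does the transition state stand? The blind forecast that the transition state would be central does not hold: this is a late transition state.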